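`CC(C)(c1c(F)c(F)c(F)c(F)c1F)[C:8]#[CH:2].Cl[B:3](Cl)[Cl:5]>>CC(C)(c1c(F)c(F)c(F)c(F)c1F)/[C:8](=[CH:2]/[B:3](Cl)Cl)[Cl:5]`

`CC(C)(c1cccc(F)c1)[C:8]#[CH:2].Cl[B:3](Cl)[Cl:5]>>CC(C)(c1cccc(F)c1)/[C:8](=[CH:2]/[B:3](Cl)Cl)[Cl:5]`

One class holds both reactions shown: taken from left to right as drawn, either one is a haloboration of an alkyne, boron and the halogen adding to one side over four centres.

Same in both reactions: the alkyne end and its partner, which means the bond changes get written down once. On the left-hand side of the pentafluorophenyl member and of the 3-fluorophenyl member stand two separate molecules: a terminal alkyne, with C2 as the end carbon bearing hydrogen and C8 as the inner carbon, and boron trichloride, with B3 and Cl5 among its atoms. On the right-hand side stands one molecule, an alkene. New on that side are two bonds, C2-B3 and C8-Cl5. Gone is B3-Cl5. C2-C8 is drawn triple on the left and double on the right.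

The one thing changed from member to member is the aryl ring. The pentafluorophenyl member has fluorine on all five free ring positions; the 3-fluorophenyl member has one fluorine, meta to the ring carbon that carries the side chain, and hydrogen on the other four positions. Now its place: the ring is bonded to an unlabelled quaternary carbon that also bears two methyl groups, and that carbon is bonded to C8. The changed group is therefore further off, with the quaternary carbon between the ring and C8, and it has this place on both sides of each reaction.

The level B3LYP-D3(BJ)/def2-SVP and the gas phase are common to the four reaction energies; which member has the lower, that is the more negative, reaction energy is said only for differences above 1.0 kcal/mol; the same structures, optimised at B3LYP-D3(BJ)/def2-SVP, are used for both kinds of energy, and the harmonic frequencies come from that level; one definition serves both members: right-hand side less left-hand side, taken between the separate, relaxed molecules of the two sides; free energy is meant at 298.15 K, with each molecule as an ideal gas at 1 atm; where two molecules become one, the free motion of two is traded for vibration in one, and the entropy so lost puts the reaction energy in free energy above the electronic one.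

In electronic energy the reaction energy of the pentafluorophenyl member is -24.8 kcal/mol and that of the 3-fluorophenyl member -23.9 kcal/mol; neither is named as the lower, since 0.9 kcal/mol is too close to call.

The reaction energies in free energy are -10.8 kcal/mol (the pentafluorophenyl member) and -9.3 kcal/mol (the 3-fluorophenyl member), so that the pentafluorophenyl member lies 1.5 kcal/mol lower.

Run the 3-fluorophenyl member's reaction forwards and the pentafluorophenyl member's backwards, on paper: the energy of that exchange is the 3-fluorophenyl member's reaction energy less the pentafluorophenyl member's.

As the kind of energy changes, the pentafluorophenyl member's reaction energy shifts by +14.0 kcal/mol, the 3-fluorophenyl member's by +14.6 kcal/mol; the difference between the two changes by 0.6 kcal/mol, from +0.9 kcal/mol to +1.5 kcal/mol.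

The count for this class covers 52 pairs built from 61 reactions: the median sizes are 14.0 kcal/mol for the shift of a reaction energy and 0.4 kcal/mol for the change of a difference; in eight pairs out of ten the change stays at 0.8 kcal/mol or less; for the 28 pairs that can be ranked in electronic energy, the ranking in free energy is the same in 25, reversed in none and too close to call in 3; this pair was itself counted for the class.

If a further pair from the class is to be judged, the difference in free energy can be put equal to the one in electronic energy, a rule that is off by 0.8 kcal/mol or less eight times out of ten; the lower member stays the lower in 25 of 28 pairs that can be ranked; single reaction energies are shifted at least twice as much, 14.0 kcal/mol against 0.4 kcal/mol in the median; what is measured is the change of the kind of energy, not the error of the harmonic treatment.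

The rule, applied to this pair, misses by 0.6 kcal/mol, within the 0.8 kcal/mol allowed; in electronic energy no lower member can be named, while in free energy the pentafluorophenyl member lies lower.

How often such an estimate holds was counted on some computed cases of the class; for further cases it may hold less often.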